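Start with the groups on the reacting atoms in `[CH3:7][OH:8].CC(=O)OC[C:1](C(F)F)=[O:4]>>[CH2:7]=[O:8].CC(=O)OC[C@@H:1](C(F)F)[OH:4]`. C1 is a carbonyl carbon bearing O4, flanked by a difluoromethyl group and by a methylene that carries an acetate ester. C7 is the carbon of methanol, with H7 and O8 bound to it, and H8 sits on O8. H7-C7 breaks and H7-C1 forms; O8-H8 breaks and H8-O4 forms. C7-O8 rises to a double bond and C1-O4 drops to a single bond. Methanol ends as formaldehyde and the ketone as the secondary alcohol `CC(=O)OC[C@H](O)C(F)F`.

The step drawn here, read from left to right, is an uncatalysed transfer of two hydrogens from an alcohol to a carbonyl group.

The forecaster reasoned that both groups next to C1 would withdraw electrons and make C1 strongly electrophilic. It expected that to ease hydride delivery. The forecaster reasoned that a neutral transfer with no metal or acid would have to stretch a carbon-hydrogen bond and an oxygen-hydrogen bond at once. It expected poor overlap in the cyclic arrangement, with the fluorines offsetting only part of the cost. On the energy balance, the forecaster thought the two half processes would nearly cancel. It expected dehydrogenating methanol to cost energy and hydrogenating the ketone to return somewhat more. The balance should lie on the side of the products.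

For the values in these notes, unless something else is named, an energy here is an electronic energy at ωB97M-V/def2-TZVP on geometries from B3LYP-D3(BJ)/def2-SVP in the gas phase, and a barrier is counted from the separated molecules. The saddle point of the step has a barrier in electronic energy above the separated molecules at ωB97M-V/def2-TZVP//B3LYP-D3(BJ)/def2-SVP in the gas phase that comes to 27.9 kcal/mol. The blind forecast of 42.0 kcal/mol for the barrier in electronic energy above the separated molecules at ωB97M-V/def2-TZVP//B3LYP-D3(BJ)/def2-SVP in the gas phase lies 14.1 kcal/mol over the calculated value.

Now the kinds of energy, starting from that bare electronic value. With zero-point energy counted, the step has a barrier in electronic energy with zero-point energy above the separated molecules at ωB97M-V/def2-TZVP//B3LYP-D3(BJ)/def2-SVP in the gas phase that comes to 25.6 kcal/mol. Enthalpy comes next, as a barrier in enthalpy above the separated molecules at ωB97M-V/def2-TZVP//B3LYP-D3(BJ)/def2-SVP in the gas phase that comes to 24.4 kcal/mol. The harmonic treatment gives a barrier in free energy (harmonic, 1 atm) above the separated molecules at ωB97M-V/def2-TZVP//B3LYP-D3(BJ)/def2-SVP in the gas phase that comes to 38.5 kcal/mol. With the low modes after Grimme, the same saddle point shows a barrier in free energy (low modes after Grimme, 1 atm) above the separated molecules at ωB97M-V/def2-TZVP//B3LYP-D3(BJ)/def2-SVP in the gas phase that comes to 38.4 kcal/mol.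

A standard state says at which pressure or concentration each species is counted, and for a dissolved species the convention is unit molar concentration. On the molar scale the harmonic treatment yields a barrier in free energy (harmonic, 1 M) above the separated molecules at ωB97M-V/def2-TZVP//B3LYP-D3(BJ)/def2-SVP in the gas phase that comes to 36.6 kcal/mol. The Grimme treatment on that scale shows a barrier in free energy (low modes after Grimme, 1 M) above the separated molecules at ωB97M-V/def2-TZVP//B3LYP-D3(BJ)/def2-SVP in the gas phase that comes to 36.5 kcal/mol.

So far every count started from the separated molecules. The two partners also form a complex at the reactant end of the path, and that minimum is a zero of its own. Counted from there, the step has a barrier in electronic energy above the complex of the two partners at ωB97M-V/def2-TZVP//B3LYP-D3(BJ)/def2-SVP in the gas phase that comes to 33.2 kcal/mol. The molar scale from that same complex appears as a barrier in free energy (harmonic, 1 M) above the complex of the two partners at ωB97M-V/def2-TZVP//B3LYP-D3(BJ)/def2-SVP in the gas phase that comes to 31.8 kcal/mol.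

The reaction energy is the last thing to pin down. The blind forecast of -4.0 kcal/mol for the reaction energy in electronic energy between the separate, relaxed molecules of the two sides at ωB97M-V/def2-TZVP//B3LYP-D3(BJ)/def2-SVP in the gas phase lies 2.5 kcal/mol under the calculated value. The path ends with a reaction energy in electronic energy between the minima at the two ends of the path at ωB97M-V/def2-TZVP//B3LYP-D3(BJ)/def2-SVP in the gas phase that comes to -2.1 kcal/mol. The separated sides show a reaction energy in electronic energy between the separate, relaxed molecules of the two sides at ωB97M-V/def2-TZVP//B3LYP-D3(BJ)/def2-SVP in the gas phase that comes to -1.5 kcal/mol. The path also carries a reaction energy in electronic energy between the minima at the two ends of the path at B3LYP-D3(BJ)/def2-SVP in the gas phase that comes to -1.1 kcal/mol.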